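`Cc1ccc[n:3]c1.C[C:6](=[O:2])[O:9][OH:5]`

Which of the bonds N3-O5, H5-O2, O5-H5 and O5-O9 are made and which are broken in `Cc1ccc[n:3]c1.C[C:6](=[O:2])[O:9][OH:5]>>Cc1ccc[n+:3]([O-:5])c1.C[C:6]([OH:2])=[O:9]`?

As drawn, from left to right, this step is an oxidation of a pyridine at nitrogen to its N-oxide by a peracid.

N3-O5 and H5-O2 form, while O5-H5 and O5-O9 break. The first molecule, `Cc1ccc[n:3]c1`, is a six-membered ring of five carbons and the nitrogen N3, with a methyl group on a ring carbon that is separated from N3 by one other ring carbon. N3 has two ring neighbours and carries no hydrogen. The second molecule, `C[C:6](=[O:2])[O:9][OH:5]`, is the peracid: C6 carries a methyl group, a double bond to O2 and a single bond to O9. O9 is singly bonded to O5, and O5 carries H5 at the end of this chain of two oxygens. Neither molecule bears a formal charge as drawn. O5 is the atom common to three of the four bonds named in the question. In the same step, C6-O2 drops to a single bond and O9-C6 rises to a double bond. The N-oxide `Cc1ccc[n+:3]([O-:5])c1` has O5 on N3, with a formal plus charge on N3 and a formal minus charge on O5; the acid `C[C:6](=[O:9])[OH:2]` has the former H5 on O2 and O9 as its carbonyl oxygen.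

In the steps of this class two molecules meet at the saddle point; either barrier is a height above the separated molecules; energies, harmonic frequencies and geometries are from B3LYP-D3(BJ)/def2-SVP, each gas ideal, 1 atm, 298.15 K. To reach a free energy of activation the electronic barrier is corrected for zero-point energy, for thermal enthalpy and, through minus the temperature times its change, for entropy. A barrier of 21.8 kcal/mol in free energy stands beside this step's electronic barrier of 11.7 kcal/mol: the correction is +10.1 kcal/mol. Two molecules become one unit at the saddle point, so free motion turns into vibration: the entropy term alone comes to +10.2 kcal/mol. Four in five of 58 counted steps of the class show a correction from +9.7 kcal/mol to +12.4 kcal/mol, median +10.2 kcal/mol; this step's correction lies inside that range. Expect a further step's barrier in free energy to be its electronic barrier plus 10.2 kcal/mol, with a margin of 2.2 kcal/mol, as in at least four of five counted steps of the class. 11.7 kcal/mol plus 10.2 kcal/mol makes 21.9 kcal/mol; computed: 21.8 kcal/mol; the gap, 0.1 kcal/mol, lies inside the margin.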